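Question: for the step `C[C@@H:3](F)/[CH:2]=[CH:1]\[CH:6]=[CH2:5]>>C/[C:3](F)=[CH:2]/[CH:1]=[CH:6]\[CH3:5]`, how high is the barrier, how long are the two bonds to the moving hydrogen at the transition state, and where along the transfer does that transition state sit?

The forecaster thought of a shift of hydrogen across a diene on seeing the structures. The reactant `[CH2:5]=[CH:6]/[CH:1]=[CH:2]\[C@@H:3](C)F` carries H3 on C3, the carbon that also bears the methyl group and the fluorine. The chain runs from C3 through C2, C1 and C6 to the methylene end C5. In the product `[CH3:5]/[CH:6]=[CH:1]\[CH:2]=[C:3](\C)F` the hydrogen stands on C5. H3-C3 breaks and H3-C5 forms. As drawn, C3-C2 rises to a double bond and C2-C1 drops to a single bond. Likewise C1-C6 rises to a double bond and C6-C5 drops to a single bond. Counting H3 with the five carbons, six atoms make up the cycle through which the hydrogen passes.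

The forecaster reasoned that the chain could close this cycle directly, and it thought that no isomerization would be needed beforehand. It expected all the bond changes to happen in a single event. On the energy balance, the forecaster argued that fluorine would be better off on a saturated carbon than on an alkene carbon. It reasoned that the added substitution and the conjugation of the new double bond at C3 would count the other way. The two effects were expected to cancel, so the transition state should lie near the midpoint of the transfer. For the barrier, the forecaster thought that the methyl group would ease the shift a little. It reasoned that the fluorine would pull electron density from C3, and it expected this to make the step somewhat harder. For the geometry, the forecaster pictured both partial bonds to H3 as stretched by close to the same amount. It expected the bond to C3 to be the slightly shorter of the two, since the forecaster held that the fluorinated carbon would keep its hydrogen more tightly.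

Now the calculation, geometry before energy. According to it, the path runs in one stage. The starting point has H3-C3 measuring 1.10 Å at the reactant end of the path, and the far side has H3-C5 measuring 1.10 Å at the product end of the path. The saddle point shows lengths of 1.43 Å for H3-C5 and 1.43 Å for H3-C3 at the transition state, and it carries a single imaginary frequency of 1535i cm-1. Within that mode, H3-C3 makes up 51% of the stretching of the two forming and breaking bonds in the imaginary mode.

How far have the bonds changed there? A convention is needed: by bond order is meant the Wiberg bond order in the IAO basis, by charge the IAO charge, at B3LYP-D3(BJ)/def2-SVP. The calculation gives H3-C3 with a bond order of 0.45 at the transition state and H3-C5 with a bond order of 0.46. Along the carbon chain it gives C3-C2 with a bond order of 1.31, C2-C1 with a bond order of 1.48 and C1-C6 with a bond order of 1.44. The remaining link is C6-C5 with a bond order of 1.40. On progress, the two forming and breaking bonds have made 49% of their change in bond order on average, and H3-C3 and H3-C5 are about equally far along at the transition state. The moving hydrogen carries 0.13 e on H3 at the reactant end of the path and 0.12 e on H3 at the transition state.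

The energies also need a convention: unless something else is named, an energy here is an electronic energy at ωB97M-V/def2-TZVP on geometries from B3LYP-D3(BJ)/def2-SVP in the gas phase, and a barrier is counted from the reactant at its lowest located minimum. The calculation gives a 37.9 kcal/mol barrier in electronic energy above the reactant at its lowest located minimum at ωB97M-V/def2-TZVP//B3LYP-D3(BJ)/def2-SVP in the gas phase. Across the methods, on this one geometry the barrier in electronic energy above the reactant at its lowest located minimum in the gas phase comes to 34.5 kcal/mol at B3LYP-D3(BJ)/def2-SVP, 36.1 kcal/mol at B3LYP-D3(BJ)/def2-TZVP, 37.7 kcal/mol at M06-2X/6-311+G(d,p), 36.3 kcal/mol at M06-2X/def2-SVP and 37.9 kcal/mol at ωB97M-V/def2-TZVP. For the whole step the calculation gives a reaction energy of -6.5 kcal/mol in electronic energy between the separate, relaxed molecules of the two sides at ωB97M-V/def2-TZVP//B3LYP-D3(BJ)/def2-SVP in the gas phase. At this level the step is more downhill than the forecaster expected when it guessed that the two effects on the energy balance would cancel. As for a polar medium, going from the gas phase to the SMD (solvation model based on density) continuum model of acetonitrile at B3LYP-D3(BJ)/def2-SVP, in electronic energy, moves the barrier by 0.5 kcal/mol, which counts as about the same.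

The verdicts follow, guess by guess. On the height of the climb: the blind forecast of 35.0 kcal/mol for the barrier in electronic energy above the reactant at its lowest located minimum at ωB97M-V/def2-TZVP//B3LYP-D3(BJ)/def2-SVP in the gas phase came out 2.9 kcal/mol too low. On the forming bond: the blind forecast of 1.44 Å for H3-C5 at the transition state came out 0.01 Å too long, which counts as a hit. On the breaking bond: the forecast of 1.40 Å for H3-C3 came out 0.03 Å too short, which counts as a hit. On the place of the saddle point along the transfer: the blind forecast that the transition state would be central holds: the transition state is central.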